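What would someone think on seeing only the drawn structures? The forecaster thought of a four-centre loss of dihydrogen from an enamine. It reasoned that two strong bonds to hydrogen would have to give way in a tight four-membered arrangement, and it expected a very large barrier on that ground. The forecaster judged that the saturated carbon on nitrogen would offer no help in spreading charge. It argued that the nitrogen-hydrogen bond should stretch willingly, and it expected the growing carbon-nitrogen double bond to pay back some of the cost.

Where would the saddle point lie? The forecaster reasoned that a cumulated product plus dihydrogen should stand above the enamine. It concluded that the transition state would be late. The forecaster pictured both breaking bonds as well stretched, and it expected the new hydrogen-hydrogen contact to be substantially made.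

What do the structures themselves say? The reaction is `C=[CH:9][NH:5]C(C)(N)N>>C=[C:9]=[N:5]C(C)(N)N.[H][H]`. In the reactant `C=[CH:9][NH:5]C(C)(N)N`, C9 carries H9 and its neighbour N5 carries H5. N5 also bears a carbon with a methyl group and two amino groups. Between reactant and products C9-H9 breaks, N5-H5 breaks and H5-H9 forms. N5-C9 rises to a double bond. The products are `C=C=NC(C)(N)N` and `[H][H]`. The four reacting atoms make a ring of four at the transition state.

What does that ring look like? The calculation gives lengths of 1.27 Å for H5-H9 and 1.91 Å for C9-H9 and 1.16 Å for N5-H5 at the transition state.

How are bond orders and charges defined in what comes next? In this text, by bond order is meant the Wiberg bond order in the IAO basis, by charge the IAO charge, at B3LYP-D3(BJ)/def2-SVP on the data set's geometries.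

How far has each bond changed? The calculation finds that C9-H9 stands at 76% of its change in bond order at the transition state, and N5-H5 stands at 38% of its change in bond order. For the new bond, H5-H9 stands at 25% of its change in bond order. On the two breaking bonds: at the transition state, N5-H5 is less advanced than C9-H9. The carbon-nitrogen link shows a bond order of 1.81 for N5-C9 at the transition state. Over the ring, the three forming and breaking bonds have made 46% of their change in bond order on average.

Where does the charge sit? The calculation puts H9 with a charge of -0.40 e and H5 with a charge of 0.24 e. The two heavy atoms show C9 with a charge of 0.24 e and N5 with a charge of -0.27 e.

On what footing do the energies stand? For all of them, the level is B3LYP-D3/TZVP in the gas phase and the energies are given in electronic energy, unless something else is named; a barrier is counted from the reactant as the data set optimised it on its own. The RGD1 data set reports no path followed from this saddle point at a DFT level; it assigned the saddle point to this reaction with a trained classifier; the energies, at B3LYP-D3/TZVP, are the set's own, and the bond orders and charges are ours, at B3LYP-D3(BJ)/def2-SVP on the set's geometries.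

How high is the climb? The calculation gives a barrier of 107.5 kcal/mol in electronic energy at B3LYP-D3/TZVP in the gas phase (above the reactant as the data set optimised it on its own).

Where do the products stand? The calculation gives a reaction energy of 33.8 kcal/mol in electronic energy at B3LYP-D3/TZVP in the gas phase (between the molecules of the two sides, each as the data set optimised it on its own).

And the way back? The calculation gives a reverse barrier of 73.7 kcal/mol in electronic energy at B3LYP-D3/TZVP in the gas phase (above the separate products, each as the data set optimised it on its own).

Now the verdicts, item by item. On the barrier: the blind forecast of 78.0 kcal/mol for the barrier in electronic energy at B3LYP-D3/TZVP in the gas phase (above the reactant as the data set optimised it on its own) came out 29.5 kcal/mol too low.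

On the place of the saddle point: the blind forecast that the transition state would be late does not hold: the saddle point is central.

On the new bond between the two hydrogens: the blind forecast of 1.00 Å for H5-H9 at the transition state came out 0.27 Å too short.

On the bond from nitrogen to its hydrogen: the forecast of 1.35 Å for N5-H5 came out 0.19 Å too long.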